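Note to self, for later: `[C@H]1(NC(=O)c2ccc(F)cc2)CC[C@H]([N:4](C1)CCC[CH2:3][Br:9])C(c1ccccc1)c1ccccc1>>c1ccc(C(c2ccccc2)[C@H]2[N+:4]3(C[C@H](CC2)NC(c2ccc(F)cc2)=O)CCC[CH2:3]3)cc1.[Br-:9]`. On seeing these structures the forecaster reasoned that N4 would reach C3 from the back and expel bromide. The change drawn is a displacement of bromide by an amine of the same chain, which closes a ring. The product is drawn with a new five-membered ring and a positive charge on nitrogen, beside a bromide ion. Two bonds change: N4-C3 forms and C3-Br9 breaks.

The forecaster argued that a neutral molecule turning into a cation and an anion would separate charge. The forecaster reasoned that in the gas phase nothing would support the departing bromide, and it expected that to push the barrier up. It also expected a late transition state: C3-Br9 would have to stretch a great deal before the growing bond at N4 paid for the charge on bromine.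

Several things should lower the barrier. The forecaster judged that closing a five-membered ring should cost only a modest amount, with the attack angle somewhat bent from linear. A fairly basic alkylated nitrogen should carry the positive charge well. The large polarisable phenyl rings and the amide were thought to absorb the developing charges. The amide hydrogen or the aromatic hydrogens might give the leaving bromide some electrostatic support. Against this, the diphenylmethyl group next to N4 should make the quaternary geometry harder to reach. The forecaster concluded that C3-Br9 should be well stretched at the transition state and that N4-C3 should be fairly short.

Now to the calculation. OrbMol v2 (a neural network potential) supplied structures and energies. Numbers mean gas-phase electronic energy, measured from the path's first minimum.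

The step comes with a 24.5 kcal/mol barrier. The blind guess of 25.0 kcal/mol for the barrier lies 0.5 kcal/mol over the calculated value. The same step carries a -12.9 kcal/mol reaction energy, between the two end minima, the products lying together as an ion pair. A single starting conformer stands behind the barrier.

Geometry next. The Wiberg bond orders come from GFN2-xTB. Now the bond that breaks. The computation yields a C3-Br9 bond order of 0.52 at the saddle. Its distances are a C3-Br9 distance of 1.95 Å at the start of the path and a C3-Br9 distance of 2.54 Å at the saddle. The forecast of 2.55 Å for C3-Br9 is 0.01 Å longer than the calculated value.

Then the bond that forms. The optimised structure shows an N4-C3 bond order of 0.35. Next to that stand an N4-C3 distance of 1.51 Å in the path's last minimum and an N4-C3 distance of 2.02 Å at the saddle. The guess of 2.05 Å for N4-C3 is 0.03 Å longer than the calculated value. The potential aims to copy ωB97M-V with def2-TZVPD.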